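Start with what sits next to the metal, and keep the step in front of you: `[CoH:4]<-1(<-[C-]#[O+])(<-[P:1](C)(C)c2ccccc2)(<-[C-]#[O+])<-[CH2:2]=[CH:3]1C[C@H](CCC)C(=O)OC(C)C>>[Co:4](<-[C-]#[O+])(<-[C-]#[O+])(<-[P:1](C)(c1ccccc1)C)[CH2:2][CH2:3]C[C@@H](C(=O)OC(C)C)CCC`. At the start Co4 bears dimethylphenylphosphine and two carbon monoxide ligands. Co4 also holds the hydride H4, and it holds the alkene of C2 and C3 side-on, while C3 carries a side chain that ends in an isopropyl ester and a propyl group. Which atoms move? C3-H4 forms, and Co4-H4 and Co4-C3 pass into an agostic contact. As drawn, the step is an insertion of an alkene into a cobalt-hydrogen bond that gives the linear alkyl. Which spin state do you work in? The complex was taken as a singlet at all three points. Behind energies and coordinates stands OrbMol v2, a neural network potential; OrbMol v2 imitates ωB97M-V/def2-TZVPD, and a small network taught at this level on similar steps corrected geometries and energies alike. Now turn to what the drawing leaves open. Where does the phosphine stand on the metal? On Co4, P1 starts opposite H4, and at the end it stands beside H4. How does the alkene lie? At the start the alkene lies across the line from Co4 to H4, and at the saddle point it is still partly turned. What does the end form keep on the metal? At the end H4 and C3 are held by Co4 in an agostic contact that is not drawn. What about other arrangements of the ligands? Forms with the ligands rearranged were not computed. And the ester at the end of the chain? No other reactive group of the molecule was tested. Now follow the hydrogen through the three points. C3-H4 is 1.64 Å in the transition state and 1.17 Å in the product form. Co4-H4 runs from 1.46 Å in the reactant form to 1.50 Å at the saddle and to 1.75 Å in the product form, and the angle Co4-H4-C3 measures 85° at the saddle. What happens on the metal side of C3? Co4-C3 moves from 2.11 Å through 2.13 Å in the transition structure to 2.23 Å. And the alkene carbons? C3-C2 comes to 1.41 Å at the saddle, against 1.39 Å in the reactant form and 1.50 Å in the product form, and Co4-C2 is 2.06 Å at the saddle point and 1.96 Å in the product form. What does the phosphine do meanwhile? Co4-P1 is 2.22 Å in the reactant form, 2.17 Å in the transition structure and 2.17 Å in the product form. Now you are ready for the energies. Energies are gas-phase electronic energy, counted from the starting form. On the way to the saddle point you face a barrier that comes to 7.2 kcal/mol. The path was traced from one initial conformer. And the ends of the step? End minus start is 0.5 kcal/mol, too little to call one the lower. Keep one last point in mind as you read these figures. Zero-point energy is missing from the electronic energies, while a hydrogen moves in this step.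

The drawing fixed which carbon ends on cobalt, and the calculation did not choose it.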